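From the labels of `N#CC[N:2]=[N+:5]=[N-:8].COC[CH:4]=[C:7](C)C>>COC[C@@H:4]1[N:8]=[N:5][N:2](CC#N)[C:7]1(C)C`, two new bonds have to be made: N2-C7 and N8-C4. No bond has to break outright. C7-C4 drops to a single bond, and N2-N5 drops to a single bond. N2 carries the cyanomethyl group, C7 carries two methyl groups, and C4 carries the methoxymethyl group. The new ring of the product holds five atoms: C4, N8, N5, N2 and C7.

The step drawn here, read from left to right, is a 1,3-dipolar cycloaddition of an azide to an alkene.

How high is the climb to the saddle point between these structures, and what does the word barrier refer to? One saddle point can carry several numbers, all correct, depending on which energy is quoted and where the count starts. The level is ωB97M-V/def2-TZVP//B3LYP-D3(BJ)/def2-SVP in the gas phase, the energies are given in electronic energy and a barrier is counted from the separated molecules, unless something else is named. The saddle point of this step stands at a barrier of 17.6 kcal/mol above the separated molecules, in electronic energy at ωB97M-V/def2-TZVP//B3LYP-D3(BJ)/def2-SVP in the gas phase.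

What becomes of that number as the kind of energy changes? With the zero-point term included, the step shows a barrier of 18.6 kcal/mol above the separated molecules, in electronic energy with zero-point energy at ωB97M-V/def2-TZVP//B3LYP-D3(BJ)/def2-SVP in the gas phase. Enthalpy is the next kind, and here the step has a barrier of 18.1 kcal/mol above the separated molecules, in enthalpy at ωB97M-V/def2-TZVP//B3LYP-D3(BJ)/def2-SVP in the gas phase.

The free energy of activation is the difference in Gibbs free energy between the saddle point and the starting point of the count, the quantity that enters the rate of a step. How large is it for this pair of molecules? The harmonic treatment arrives at a barrier of 32.0 kcal/mol above the separated molecules, in free energy (harmonic, 1 atm) at ωB97M-V/def2-TZVP//B3LYP-D3(BJ)/def2-SVP in the gas phase.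

What do the low modes contribute? Treated after Grimme, they give a barrier of 32.6 kcal/mol above the separated molecules, in free energy (low modes after Grimme, 1 atm) at ωB97M-V/def2-TZVP//B3LYP-D3(BJ)/def2-SVP in the gas phase.

And the standard state? The harmonic treatment in the other standard state yields a barrier of 30.1 kcal/mol above the separated molecules, in free energy (harmonic, 1 M) at ωB97M-V/def2-TZVP//B3LYP-D3(BJ)/def2-SVP in the gas phase. Low modes after Grimme in that same standard state yield a barrier of 30.7 kcal/mol above the separated molecules, in free energy (low modes after Grimme, 1 M) at ωB97M-V/def2-TZVP//B3LYP-D3(BJ)/def2-SVP in the gas phase.

From where is the count taken? The partners `N#CCN=[N+]=[N-]` and `COCC=C(C)C` can stand apart, or they can lie together in a complex. Counted from that complex, the saddle point stands at a barrier of 21.3 kcal/mol above the complex of the two partners, in electronic energy at ωB97M-V/def2-TZVP//B3LYP-D3(BJ)/def2-SVP in the gas phase. In free energy with the low modes after Grimme, the same start gives a barrier of 23.6 kcal/mol above the complex of the two partners, in free energy (low modes after Grimme, 1 M) at ωB97M-V/def2-TZVP//B3LYP-D3(BJ)/def2-SVP in the gas phase.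

How far apart do the two zeros lie? Counted from the complex of the two partners the barrier in electronic energy at B3LYP-D3(BJ)/def2-SVP in the gas phase is 6.4 kcal/mol higher than counted from the separated molecules. One caution: in a basis of this size each partner borrows the other's basis functions once the two are close, which lowers the complex and the transition state by a few kcal/mol against the separated molecules (basis-set superposition).

Where does the step lead? It ends in the ring of `COC[C@@H]1N=NN(CC#N)C1(C)C`.

The step has a -31.1 kcal/mol reaction energy between the minima at the two ends of the path, in electronic energy at ωB97M-V/def2-TZVP//B3LYP-D3(BJ)/def2-SVP in the gas phase.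

The path shows a -26.0 kcal/mol reaction energy between the minima at the two ends of the path, in electronic energy at B3LYP-D3(BJ)/def2-SVP in the gas phase.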